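`F[C:2]([CH:5]=[CH2:9])=[CH2:7].CN(C)C(=O)[CH:4]=[CH2:3]`

Six carbon atoms, C2, C5, C9, C4, C3 and C7, make up the ring of reacting atoms at the saddle point of this cycloaddition, and every bond that changes lies in that ring. The diene `F[C:2]([CH:5]=[CH2:9])=[CH2:7]` carries fluorine on C2 and reacts in its s-cis form. The alkene `CN(C)C(=O)[CH:4]=[CH2:3]` carries the dimethylamide group on C4. In the product `CN(C)C(=O)[C@H:4]1[CH2:9][CH:5]=[C:2](F)[CH2:7][CH2:3]1` two bonds are new: C9-C4 forms, and C7-C3 forms. Within the diene, C9-C5 drops to a single bond and C2-C7 drops to a single bond, while C5-C2 rises to a double bond. In the alkene, C4-C3 drops to a single bond. The amide-bearing carbon C4 is thereby joined to the methylene end C9, the end of the diene that is remote from the fluorinated carbon. The approach treated here is the endo one.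

The structures say which bonds change; they are silent on the height of the saddle point. A convention is needed before any energy is quoted: barriers are counted from the separated molecules; unless something else is named they are given in electronic energy, in the gas phase, at B3LYP-D3(BJ)/def2-SVP. The saddle point and the minima on both sides were optimised at that level, and every other level enters as a single point on those geometries. For the geometry's own level the calculation gives a barrier of 11.0 kcal/mol in electronic energy above the separated molecules at B3LYP-D3(BJ)/def2-SVP in the gas phase. For the balance of the step it gives a reaction energy of -47.0 kcal/mol in electronic energy between the separate, relaxed molecules of the two sides at B3LYP-D3(BJ)/def2-SVP in the gas phase.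

How does the number move when another functional and another basis set are applied to the same stationary points? Which way does each shift go, and does the reaction energy move along with the barrier?

Taking the functionals one after another, the calculation first yields a barrier of 12.0 kcal/mol in electronic energy above the separated molecules at PBE0-D3(BJ)/def2-TZVP//B3LYP-D3(BJ)/def2-SVP in the gas phase. Set against the starting value, going from B3LYP-D3(BJ)/def2-SVP to PBE0-D3(BJ)/def2-TZVP//B3LYP-D3(BJ)/def2-SVP, in electronic energy in the gas phase, raises the barrier, counted from the separated molecules, by 1.1 kcal/mol. The companion quantity for the whole step is a reaction energy of -51.7 kcal/mol in electronic energy between the separate, relaxed molecules of the two sides at PBE0-D3(BJ)/def2-TZVP//B3LYP-D3(BJ)/def2-SVP in the gas phase.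

The remaining functional yields a barrier of 17.9 kcal/mol in electronic energy above the separated molecules at ωB97M-V/def2-TZVP//B3LYP-D3(BJ)/def2-SVP in the gas phase. In this case, going from B3LYP-D3(BJ)/def2-SVP to ωB97M-V/def2-TZVP//B3LYP-D3(BJ)/def2-SVP, in electronic energy in the gas phase, raises the barrier, counted from the separated molecules, by 7.0 kcal/mol. What is shown concerns these three levels and this one saddle point only. For the step as a whole the calculation gives a reaction energy of -47.9 kcal/mol in electronic energy between the separate, relaxed molecules of the two sides at ωB97M-V/def2-TZVP//B3LYP-D3(BJ)/def2-SVP in the gas phase.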